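What could the forecaster see, and what was hidden from it? It had the drawn structures, the list of bonds that change, the level and the medium. It had no length, no bond order and no energy.

The starting molecule is `O=[C:2]([CH:9]=[O:3])[CH:6](O)[NH2:4]`. C6 carries the amino group with N4 and H4, and also a hydroxyl group. C6 is joined to the ketone carbon C2, and C2 is joined to the aldehyde carbon C9, whose oxygen is O3. The products are `[H]/[N:4]=[CH:6]\O` and `O=[C:2]=[CH:9][OH:3]`. Three bonds must be made or unmade. O3-H4 forms. N4-H4 breaks. C6-C2 breaks, and so the molecule falls into two fragments. The reacting atoms H4, N4, C6, C2, C9 and O3 can be counted round a ring of six.

What did the forecaster make of this? The forecaster pictured all the changes happening in one pass around that ring. The forecaster reasoned that the climb would be costly because a bond between two carbons must be broken while a hydrogen leaves a heteroatom. It reasoned that both fragments would stand high in energy relative to the starting molecule. The cyclic arrangement was expected to keep the geometry balanced. The cleavage of the carbon-carbon bond was expected to run beyond its midpoint, and the hydrogen was expected to sit close to midway between nitrogen and oxygen. The forecaster thought that the hydrogen transfer would trail the cleavage slightly. From these two estimates the forecaster judged that the transition state would be central. For the barrier the forecaster assumed a value that it held to be typical of an unassisted fragmentation of this type giving a ketene.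

Where do the atoms stand at the saddle point? The calculation gives O3-H4 at 1.44 Å and N4-H4 at 1.12 Å and C6-C2 at 2.40 Å at the transition state. To judge these distances one needs the starting values, and the calculation gives N4-H4 measuring 1.02 Å at the reactant end of the path and C6-C2 measuring 1.53 Å.

Distances alone do not say how far a bond has gone. A convention is needed for that: charges are IAO charges and bond orders are Wiberg bond orders in the IAO basis, at B3LYP-D3(BJ)/def2-SVP. With it, C6-C2 stands at 79% of its change in bond order at the transition state, while N4-H4 stands at 34% of its change in bond order. For the new bond to oxygen, O3-H4 stands at 32% of its change in bond order. The calculation adds that the bond order of C6-C2 at the transition state, 0.20, is smaller than that of N4-H4, 0.65. As for the sequence, along the path N4-H4 lags behind C6-C2, and along the path the bonds change in one stage. Over the whole set, on average the three forming and breaking bonds stand at 48% of their change in bond order at the transition state.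

Does charge move as the hydrogen sets out? For the oxygen the calculation gives -0.34 e on O3 at the reactant end of the path and -0.52 e on O3 at the transition state.

How high is the climb? The convention comes before any energy: barriers are counted from the minimum at the reactant end of the path; unless something else is named they are given in electronic energy, in the gas phase, at M06-2X/def2-TZVP//B3LYP-D3(BJ)/def2-SVP. The calculation then gives a barrier of 46.7 kcal/mol in electronic energy above the minimum at the reactant end of the path at M06-2X/def2-TZVP//B3LYP-D3(BJ)/def2-SVP in the gas phase. How much hangs on the functional? The answer is that on this one geometry the barrier in electronic energy above the minimum at the reactant end of the path in the gas phase comes to 40.9 kcal/mol at B3LYP-D3(BJ)/def2-SVP, 48.3 kcal/mol at ωB97M-V/def2-TZVP and 46.7 kcal/mol at M06-2X/def2-TZVP. For the two ends of the path the calculation gives a reaction energy of 21.0 kcal/mol in electronic energy between the minima at the two ends of the path at M06-2X/def2-TZVP//B3LYP-D3(BJ)/def2-SVP in the gas phase.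

Now the guesses, one by one. On the bond from nitrogen to hydrogen, the blind forecast of 1.30 Å for N4-H4 at the transition state came out 0.18 Å too long. On the carbon-carbon bond, the forecast of 2.15 Å for C6-C2 came out 0.25 Å too short. On the position of the saddle point, the blind forecast that the transition state would be central holds: this is a central transition state. On the energy, the blind forecast of 42.0 kcal/mol for the barrier in electronic energy above the minimum at the reactant end of the path at M06-2X/def2-TZVP//B3LYP-D3(BJ)/def2-SVP in the gas phase came out 4.7 kcal/mol too low.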